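On seeing the two structures, the forecaster thought of a ring closing across a triple bond: `O=[N+]([O-])c1ccc([C:1]#[N+:3][CH2-:6])cc1.CC(=O)[C:7]#[CH:2]>>CC(=O)[C:7]1=[CH:2][C:1](c2ccc([N+](=O)[O-])cc2)=[N:3][CH2:6]1`. As drawn, from left to right, this step is a 1,3-dipolar cycloaddition of a nitrile ylide to an alkyne. Partner A is `[CH2-:6][N+:3]#[C:1]c1ccc([N+](=O)[O-])cc1`, which bears C1, N3 and C6, and partner B is `[CH:2]#[C:7]C(C)=O`, which bears C2 and C7.

What can be read off the drawing alone? In partner A, N3 stands between C1, which bears the nitro-substituted aryl ring, and the methylene end C6. In partner B, C7 carries the acetyl group and C2 carries a hydrogen. Two bonds must form, C1-C2 and C6-C7, and the product holds C1, C2, C7, C6 and N3 in a five-membered ring.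

What more can be said from the structures? The forecaster reasoned that partner A would be an electron-rich dipole and that partner B would be a strongly electron-poor alkyne. It concluded that such a well-matched pair should have a low barrier. It expected the nitro group to raise that barrier a little and the acetyl group to more than make up for it by pulling down the alkyne's empty orbital. The forecaster judged that C1 would carry the large frontier coefficient on partner A and C2 the large accepting coefficient on partner B. It expected C1-C2 to be the shorter contact at the transition state. It thought C6-C7 would stay longer between a delocalized methylene and the acetyl-bearing C7. The forecaster reasoned that a strongly exothermic step should reach its transition state early, with both bonds still long.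

Three questions now need numbers: how long the two contacts are, how high the climb is, and how far the bonds have come at the saddle point. But is there one saddle point to ask about, or several? The path runs in one stage, and the saddle point has a single imaginary frequency of 249i cm-1.

How long, then, is the contact between C1 and C2 there? The optimised structure has a C1-C2 distance of 2.28 Å at the transition state. The forecast of 2.20 Å for C1-C2 is 0.08 Å shorter than the calculated value and counts as a hit. And the contact between C6 and C7, at the other end of the dipole? The same structure shows a C6-C7 distance of 2.86 Å. The forecast of 2.55 Å for C6-C7 is 0.31 Å shorter than the calculated value. What do those distances still have to cover? The path ends with a C1-C2 distance of 1.47 Å at the product end of the path and a C6-C7 distance of 1.51 Å.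

How high is the climb to the saddle point? Any answer needs its convention stated. Unless something else is named, an energy here is an electronic energy at ωB97M-V/def2-TZVP on geometries from B3LYP-D3(BJ)/def2-SVP in the gas phase, and a barrier is counted from the separated molecules. The calculation gives a barrier in electronic energy above the separated molecules at ωB97M-V/def2-TZVP//B3LYP-D3(BJ)/def2-SVP in the gas phase that comes to 2.4 kcal/mol. The blind forecast of 8.0 kcal/mol for the barrier in electronic energy above the separated molecules at ωB97M-V/def2-TZVP//B3LYP-D3(BJ)/def2-SVP in the gas phase lies 5.6 kcal/mol over the calculated value.

What does reaching that shape cost each partner? The electronic distortion energy of partner A at B3LYP-D3(BJ)/def2-SVP in the gas phase, 5.4 kcal/mol, is larger than that of partner B, 4.2 kcal/mol. Set against that cost is an electronic interaction energy of -11.3 kcal/mol between the two distorted partners at the transition state at B3LYP-D3(BJ)/def2-SVP in the gas phase. And what stands at the other end of the path? There the calculation has a reaction energy of -101.9 kcal/mol in electronic energy between the separate, relaxed molecules of the two sides at ωB97M-V/def2-TZVP//B3LYP-D3(BJ)/def2-SVP in the gas phase.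

The last question is how far the bonds have come at the saddle point. By bond order is meant the Wiberg bond order in the IAO basis, by charge the IAO charge, at B3LYP-D3(BJ)/def2-SVP. The bond order of C1-C2 at the transition state, 0.24, is larger than that of C6-C7, 0.10. C1-C2 has covered 21% of the way to its product bond order at the transition state, and C6-C7 has covered 9% of the way to its product bond order. What does the imaginary mode stretch? Of the stretching of the two forming bonds in the imaginary mode, C1-C2 makes up 72%. And the sequence along the path? Along the path C1-C2 changes before C6-C7. Both forming bonds enter one further figure, a synchronicity of 0.61 at the transition state. For the bonds already present in the two molecules, the saddle point shows a bond order of 2.03 for C1-N3 at the transition state, a bond order of 2.59 for C2-C7 and a bond order of 1.55 for C6-N3. On average the two forming bonds stand at 15% of their change in bond order. The blind forecast that the transition state would be early holds: the saddle point is early.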